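Let us start with what the two paths share. You have the same two molecules in both: `O=[C:3]=[CH:4]C(F)(F)F`, whose C3 carries the oxygen and whose C4 carries the trifluoromethyl group, and `C[C:9]1=[CH:7]C1`, a three-membered ring whose double bond joins C9, the carbon with the methyl group, to C7, the carbon with a hydrogen. In both paths two new carbon-carbon bonds close a four-membered ring onto the three-membered one. In both, C4-C3 drops to a single bond, and the bond between C7 and C9 does likewise. The carbon-oxygen double bond stays in the product as a ketone.

Where is the fork? It lies in which end meets which. On path 1, written `O=[C:3]=[CH:4]C(F)(F)F.C[C:9]1=[CH:7]C1>>C[C@:9]12C[C@H:7]1[C@@H:4](C(F)(F)F)[C:3]2=O`, C4-C7 forms and C3-C9 forms, and you find the carbonyl carbon next to the methyl-bearing carbon in `C[C@]12C[C@H]1[C@@H](C(F)(F)F)C2=O`. On path 2, written `O=[C:3]=[CH:4]C(F)(F)F.C[C:9]1=[CH:7]C1>>C[C@:9]12C[C@H:7]1[C:3](=O)[C@H:4]2C(F)(F)F`, C4-C9 forms and C3-C7 forms, and the carbon with the trifluoromethyl group is the neighbour of the methyl-bearing carbon in `C[C@]12C[C@H]1C(=O)[C@H]2C(F)(F)F`.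

That leaves you with three questions. How far has each new bond come at each saddle point? How high is each barrier? Do the two products differ in energy?

Take path 1 and look at the two closing distances. In the optimised structure, C4-C7 at the transition state of path 1, 2.59 Å, is longer than C3-C9, 1.67 Å. Distances alone tell you only part of it, and you need a convention for the rest: bond orders are Wiberg bond orders in the IAO basis, at B3LYP-D3(BJ)/def2-SVP. By that count C3-C9 has made 68% of its change in bond order at the transition state of path 1, while C4-C7 has made 27% of its change in bond order. As for the sequence, C3-C9 is further along than C4-C7 at the transition state of path 1.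

Now turn to path 2 and ask the same things. Its saddle point shows lengths of 2.67 Å for C4-C9 and 1.63 Å for C3-C7 at the transition state of path 2. In bond-order terms C3-C7 has made 73% of its change in bond order, and C4-C9 has made 25% of its change in bond order. Here too there is a sequence: C3-C7 is further along than C4-C9 at the transition state of path 2. Notice which atom is involved each time: it is C3, the carbonyl carbon, in both statements. And where along the way do the saddle points lie? According to the calculation, the transition state is central in both paths.

Now you need energies, and one convention comes with them: what follows is electronic energy at ωB97M-V/def2-TZVP on geometries from B3LYP-D3(BJ)/def2-SVP in the gas phase wherever nothing else is named, with each barrier counted from the separated molecules. What separates the two barriers? The computed answer is that going from path 2 to path 1 raises the barrier in electronic energy above the separated molecules at ωB97M-V/def2-TZVP//B3LYP-D3(BJ)/def2-SVP in the gas phase by 4.3 kcal/mol, from 17.1 kcal/mol to 21.4 kcal/mol. The verdict is then plain: path 2 is favoured over path 1, of the paths computed.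

Do the products tell the paths apart? For the two ketones, the reaction energy in electronic energy between the separate, relaxed molecules of the two sides at ωB97M-V/def2-TZVP//B3LYP-D3(BJ)/def2-SVP in the gas phase on path 2, -53.6 kcal/mol, and that on path 1, -53.5 kcal/mol, are about the same.

One last check for you: what do the barriers look like at the level of the geometries themselves? There, the barrier in electronic energy above the separated molecules at B3LYP-D3(BJ)/def2-SVP in the gas phase on path 2, 10.3 kcal/mol, is lower than that on path 1, 14.9 kcal/mol.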